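`[Au+:3]<-1(<-[C:1](#[CH:5]1)CN[C:6](=[O:4])C(C)(C)Oc1ccc(CNC(=O)c2c(Cl)cccc2)cc1)<-[C:2]1N(C)C(=C(N1C)C)C`

The organic partner is a terminal alkyne, C1 triple-bonded to C5, held side-on by gold Au3: `[Au+:3]<-1(<-[C:1](#[CH:5]1)CN[C:6](=[O:4])C(C)(C)Oc1ccc(CNC(=O)c2c(Cl)cccc2)cc1)<-[C:2]1N(C)C(=C(N1C)C)C>>[Au:3](/[CH:5]=[C:1]1/[O:4][C:6](=[NH+]C1)C(Oc1ccc(cc1)CNC(c1c(cccc1)Cl)=O)(C)C)<-[C:2]1N(C(=C(C)N1C)C)C`. An arrow in the drawing marks a ligand atom that lends electrons to the metal, and neighbouring carbons with arrows are held side-on as one unit. C1 carries a methylene group that leads to an amide nitrogen, and the carbonyl carbon C6 of that amide, with its oxygen O4, bears a carbon with two methyl groups and an aryl ether. The far end of the aryl ring carries a second amide, which ends in a chlorinated benzene ring.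

The step is the attack of an amide oxygen on an alkyne bound to gold. At the start Au3 carries a tetramethyl imidazolylidene carbene, and the whole is a singly charged cation, taken without a counterion. Behind both energies and geometries stands a neural network potential, OrbMol v2. In the drawing C1-O4 forms while Au3-C1 breaks. In the product, C1, O4, C6, the nitrogen and the methylene carbon form a five-membered ring. That nitrogen now carries a hydrogen and the positive charge, while C5 hangs outside the ring as a vinyl carbon on gold.

The drawing leaves the geometry open. How far apart are O4 and C1 when the system crosses the saddle point? Does gold leave C1 early, and how does it settle on C5? What happens to the two multiple bonds involved? OrbMol v2 was fitted to ωB97M-V with def2-TZVPD.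

C1-O4 is 2.12 Å in the transition state and 1.48 Å at the end. Au3-C1 moves from 2.25 Å through 2.65 Å at the saddle to 2.95 Å, and at the start Au3-C5 is 2.22 Å, at the transition state 2.10 Å, at the end 2.05 Å. The angle Au3-C5-C1 runs from 75° at the start to 102° in the transition structure and to 121° at the end. C5-C1 runs from 1.22 Å at the start to 1.25 Å in the transition state and to 1.31 Å at the end, and O4-C6 goes from 1.21 Å at the start to 1.23 Å in the transition state and to 1.28 Å at the end. The angle C2-Au3-C5 is 177° at the saddle point and 178° at the end.

Counting starts at the first minimum, in gas-phase electronic energy; every electronic energy includes a correction from a small network taught on related steps at ωB97M-V/def2-TZVPD. The step crosses a 7.3 kcal/mol barrier. One starting conformer underlies the barrier. Counted from the start, the final form is 4.6 kcal/mol lower, and the saddle point then lies 11.9 kcal/mol for the reverse step. Only this one step of the cycle was calculated.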